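Student: If a paper quotes a barrier for this cycloaddition, how high is that barrier at each of the levels used?

Tutor: Let us start from the two molecules as drawn. The diene `Cl/[CH:3]=[CH:8]/[CH:5]=[CH2:2]` is a chain of four carbon atoms, C3, C8, C5 and C2. One end, C3, carries a chlorine atom; the other end, C2, is a plain methylene end. The partner `O=C1C=C(Cl)C(=O)[CH:1]=[CH:9]1` is a six-membered ring with two carbonyl groups and two carbon-carbon double bonds. One of these double bonds bears a chlorine atom and stays as it is. The other is C9-C1, with a hydrogen on each carbon and a carbonyl group next to each; the carbonyl group next to C1 is the one that also adjoins the chlorine-bearing ring carbon.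

Now read the product `O=C1C=C(Cl)C(=O)[C@@H:1]2[C@@H:3](Cl)[CH:8]=[CH:5][CH2:2][C@H:9]12`. C2-C9 forms and C3-C1 forms, two new bonds, and they join the chlorine-bearing end C3 to C1. Inside the old diene, C5-C8 rises to a double bond, while C2-C5 drops to a single bond and C8-C3 drops to a single bond. C9-C1 drops to a single bond as well. At the saddle point the reacting atoms form a ring of six atoms, and the approach is exo.

The saddle point and the minima on both sides were optimised at B3LYP-D3(BJ)/def2-SVP; every other level is a single point on those structures. Before any energy, the convention: energies are given in electronic energy at B3LYP-D3(BJ)/def2-SVP in the gas phase, unless something else is named, and a barrier is counted from the separated molecules. How high is the climb at the geometry's own level, and what is released? The calculation finds a barrier in electronic energy above the separated molecules at B3LYP-D3(BJ)/def2-SVP in the gas phase that comes to 9.6 kcal/mol. Beside it stands a reaction energy of -43.7 kcal/mol in electronic energy between the separate, relaxed molecules of the two sides at B3LYP-D3(BJ)/def2-SVP in the gas phase.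

What comes of keeping the same functional name with another basis set? The single points yield a barrier in electronic energy above the separated molecules at B3LYP-D3(BJ)/6-31G(d)//B3LYP-D3(BJ)/def2-SVP in the gas phase that comes to 9.8 kcal/mol. In the comparison, set against B3LYP-D3(BJ)/def2-SVP, B3LYP-D3(BJ)/6-31G(d)//B3LYP-D3(BJ)/def2-SVP moves the barrier, counted from the separated molecules, by 0.2 kcal/mol, which counts as about the same, both in electronic energy in the gas phase. The products lie at a reaction energy of -42.9 kcal/mol in electronic energy between the separate, relaxed molecules of the two sides at B3LYP-D3(BJ)/6-31G(d)//B3LYP-D3(BJ)/def2-SVP in the gas phase.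

Next comes PBE0-D3(BJ)/def2-TZVP. Here we get a barrier in electronic energy above the separated molecules at PBE0-D3(BJ)/def2-TZVP//B3LYP-D3(BJ)/def2-SVP in the gas phase that comes to 10.7 kcal/mol, with a reaction energy of -46.4 kcal/mol in electronic energy between the separate, relaxed molecules of the two sides at PBE0-D3(BJ)/def2-TZVP//B3LYP-D3(BJ)/def2-SVP in the gas phase. As for the shift, set against B3LYP-D3(BJ)/def2-SVP, PBE0-D3(BJ)/def2-TZVP//B3LYP-D3(BJ)/def2-SVP raises the barrier, counted from the separated molecules, by 1.1 kcal/mol, both in electronic energy in the gas phase.

One level remains. It gives a barrier in electronic energy above the separated molecules at M06-2X/6-311+G(d,p)//B3LYP-D3(BJ)/def2-SVP in the gas phase that comes to 13.5 kcal/mol, along with a reaction energy of -46.5 kcal/mol in electronic energy between the separate, relaxed molecules of the two sides at M06-2X/6-311+G(d,p)//B3LYP-D3(BJ)/def2-SVP in the gas phase. As for its shift, set against B3LYP-D3(BJ)/def2-SVP, M06-2X/6-311+G(d,p)//B3LYP-D3(BJ)/def2-SVP raises the barrier, counted from the separated molecules, by 3.9 kcal/mol, both in electronic energy in the gas phase.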